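`Brc1ccc([C:2]#[N+:9][CH2-:7])cc1.CN(C)C(=O)[C:5]#[N:8]`

You are looking for two new bonds, C2-C5 and C7-N8, and for their four atoms in this drawing: `Brc1ccc([C:2]#[N+:9][CH2-:7])cc1.CN(C)C(=O)[C:5]#[N:8]>>CN(C)C(=O)[C:5]1=[N:8][CH2:7][N:9]=[C:2]1c1ccc(Br)cc1`. As drawn, from left to right, this step is a 1,3-dipolar cycloaddition of a nitrile ylide to a cyano group. What is the molecule on the left? Its chain of reacting atoms runs C2, N9, C7: C2 is triply bonded to N9, N9 carries a formal plus charge, and C7 is a methylene end with a formal minus charge. C2 also bears a benzene ring with a bromine para to it. And the partner? C5 and N8 make up its cyano group, with C5 bound to the carbonyl carbon of a dimethylamide group and N8 bound to C5 alone. Now the right-hand side: what stands there? One neutral molecule with a five-membered ring of C2, C5, N8, C7 and N9. C2-C5 is the new bond between two carbons, and it joins C2, with its bromophenyl ring, to C5, with its amide carbonyl. C7-N8 is the new bond at the other end of the ring, and C7, with its two hydrogens, now lies between N8 and N9. Does any atom leave its partner? None does. What becomes of the cyano group? C5-N8 drops to a double bond, and C5 is bound to N8, C2 and the carbonyl carbon. N9 carries a double bond to C2 and a single bond to C7, and both formal charges are gone. One set of geometries, optimised at B3LYP-D3(BJ)/def2-SVP, serves both levels; reaction energies are differences between the separate, relaxed molecules of the two sides; the energies are electronic, in the gas phase. At B3LYP-D3(BJ)/def2-SVP this step's reaction energy is -64.3 kcal/mol; at B3LYP-D3(BJ)/def2-TZVP it is -58.2 kcal/mol, a shift of +6.1 kcal/mol. In this class, with 54 steps counted, the shift has its median at +6.1 kcal/mol; +5.5 kcal/mol to +6.6 kcal/mol holds eight of ten; this step, not one of those counted, lies inside that span. For a further step in this class, add 6.1 kcal/mol to the value at B3LYP-D3(BJ)/def2-SVP, and the result estimates that step's reaction energy at B3LYP-D3(BJ)/def2-TZVP, with a margin of 0.6 kcal/mol, as far as that span reaches from the median; that margin is on the change of level alone. Worked on this step, -64.3 kcal/mol plus 6.1 kcal/mol makes -58.2 kcal/mol: the value at B3LYP-D3(BJ)/def2-TZVP, to the tenth; if the 6.1 kcal/mol is left out, the gap comes to 6.1 kcal/mol. For steps of this kind the more reliable ωB97M-V/def2-TZVP puts the reaction energy about 9 kcal/mol lower than B3LYP-D3(BJ)/def2-TZVP does, which would make it about -67 kcal/mol for this step.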